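`CC(=O)[C:1]#[N+:6][O-:4].OC[C:2]#[CH:3]`

Note to self, straight off the drawing: an acetyl group sits on C1, a hydroxymethyl group sits on C2, and C3 carries a hydrogen. The whole reaction as drawn: `CC(=O)[C:1]#[N+:6][O-:4].OC[C:2]#[CH:3]>>CC(=O)[c:1]1[n:6][o:4][c:2](CO)[cH:3]1`. The step drawn here, read from left to right, is a 1,3-dipolar cycloaddition of a nitrile oxide to an alkyne. On the left, `CC(=O)[C:1]#[N+:6][O-:4]` is the nitrile oxide: C1 is triple-bonded to N6, N6 carries the formal plus charge, and O4, singly bonded to N6, carries the formal minus charge. Its partner `[CH:3]#[C:2]CO` is propargyl alcohol, a terminal alkyne with the triple bond between C2 and C3. On the right stands one molecule, `CC(=O)[c:1]1[cH:3][c:2](CO)[o:4][n:6]1`, an isoxazole whose five-membered ring runs C1, N6, O4, C2, C3. Two bonds are new: C1-C3 forms between the nitrile oxide carbon and the alkyne carbon bearing hydrogen, and O4-C2 forms between the oxide oxygen and the alkyne carbon bearing the hydroxymethyl group. The drawing shows no pair of atoms coming apart: the carbon-nitrogen and the carbon-carbon triple bond of the left side are ring bonds on the right. The formal charges on N6 and O4 are gone in the product. The comparison is of electronic energies in the gas phase; by reaction energy is meant the difference between the separate, relaxed molecules of the two sides; one set of geometries, optimised at B3LYP-D3(BJ)/def2-SVP, serves both levels. The reaction energy of this step is -80.9 kcal/mol at B3LYP/def2-SVP, -86.2 kcal/mol at B3LYP-D3(BJ)/def2-SVP: the reaction energy shifts by -5.3 kcal/mol. For this class (231 counted steps), the median shift is -7.0 kcal/mol, with eight of ten between -8.5 kcal/mol and -5.4 kcal/mol; among those counted, this step lies over that span. With a further step of this class in hand, take 7.0 kcal/mol off the value at B3LYP/def2-SVP, and the result estimates its reaction energy at B3LYP-D3(BJ)/def2-SVP, allowing 1.6 kcal/mol, as far as that span reaches from the median; it is the shift's spread that the margin measures: how near either level comes to the true value is another matter. For this step the rule yields -80.9 kcal/mol less 7.0 kcal/mol, that is -87.9 kcal/mol; at B3LYP-D3(BJ)/def2-SVP the calculation gives -86.2 kcal/mol, 1.7 kcal/mol away, outside the margin.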